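An acetyl group sits next to the ketene unit in `C[C:3](=[O:9])[CH:7]=[C:10]=[O:6]`: C3 is the acetyl carbon, with O9 as its oxygen and a methyl group as its further substituent, and it is joined to C7, which bears one hydrogen and is doubly bonded to the ketene carbon C10, itself doubly bonded to O6. In `c1csc([C:4]#[CH:8])c1` the triple bond joins C4 and C8: C8 is the terminal carbon and bears a hydrogen, and C4 is attached to a thiophene ring through the ring carbon next to sulfur. The reaction as drawn is `C[C:3](=[O:9])[CH:7]=[C:10]=[O:6].c1csc([C:4]#[CH:8])c1>>C[c:3]1[o:9][cH:8][c:4](-c2cccs2)[c:10](=[O:6])[cH:7]1`. As drawn, from left to right, this step is a [4+2] cycloaddition of an alpha-oxoketene with an alkyne to a 4H-pyran-4-one. Two bonds form: O9-C8 joins the acetyl oxygen to the terminal alkyne carbon, and C10-C4 joins the ketene carbon to the alkyne carbon that bears the thiophene ring. These bonds close a six-membered ring of C3, O9, C8, C4, C10 and C7. O9-C3 drops to a single bond, and C3-C7 rises to a double bond. C7-C10 drops to a single bond. C8-C4, a triple bond in the alkyne, is a double bond in the product. Each barrier stands above the separated molecules; all barriers rest on electronic energies from B3LYP-D3(BJ)/def2-SVP; no structure was relaxed in a solvent model: each such model acts on the gas-phase geometries as they are. From the gas phase to a conductor-like polarizable continuum model of acetonitrile this step's barrier goes from 17.9 kcal/mol to 21.0 kcal/mol: the change of medium shifts the barrier by +3.1 kcal/mol. Among the steps counted for the class, 277 in all, the same change of medium shifts the barrier by +2.6 kcal/mol in the median, and by +1.4 kcal/mol to +3.3 kcal/mol in eight of ten; this step is one of the counted; it lies within that span. Turning to a further step of this class, the estimate of the barrier in the conductor-like model of acetonitrile is the value in the gas phase plus 2.6 kcal/mol; the margin on that is 1.2 kcal/mol, the farthest that the span runs from its median; the margin is on the shift alone, not on how true the continuum model is. Carried out on this step, the rule gives 17.9 kcal/mol plus 2.6 kcal/mol, that is 20.5 kcal/mol, and the calculation in the conductor-like model of acetonitrile has 21.0 kcal/mol; the gap, 0.5 kcal/mol, lies inside the margin; with nothing added the gap would be 3.1 kcal/mol. This step's gas-phase barrier is better taken from ωB97M-V/def2-TZVP, which on the same geometries gives 25.9 kcal/mol.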